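The reaction as drawn is `COc1cccc([C:1]2=[CH:5][CH2:2][S:4][CH:7]=[CH:9]2)c1>>COc1cccc(/[C:1]([CH:5]=[CH2:2])=[CH:9]/[CH:7]=[S:4])c1`. The six-membered ring of the reactant holds the sulfur atom S4 between two carbons of different kind: C2 is saturated and carries two hydrogens, while C7 carries one hydrogen and belongs to the ring double bond C9-C7. The other ring double bond, C5-C1, bears a methoxyphenyl group on C1, the one substituent on the ring. C2 is joined to C5, and the two double bonds are linked through C1-C9.

As drawn, from left to right, this step is a six-electron ring opening of a 2H-thiopyran, in which the bond from sulfur to the saturated ring carbon breaks, to an open-chain thiocarbonyl compound with a cis middle double bond.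

Reading the two sides against each other, S4-C2 breaks. S4-C7 rises to a double bond, C2-C5 rises to a double bond and C1-C9 rises to a double bond. C5-C1 drops to a single bond and C9-C7 drops to a single bond.

From the structures one would expect the open form to lie clearly above the ring. The forecaster reasoned that a carbon-sulfur double bond would be a poor exchange for a sulfur-carbon single bond and a carbon-carbon pi bond of the ring, a mistaken tally, since no carbon-carbon pi bond is lost overall. Conjugation of the new double bond with the methoxyphenyl ring should give some compensation. The forecaster argued that the long and polarizable sulfur-carbon bond would break with some ease. The forecaster thought the barrier would equal the reaction energy plus the barrier of the reverse closure.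

How high the saddle point lies is the next question. Unless something else is named, an energy here is an electronic energy at ωB97M-V/def2-TZVP on geometries from B3LYP-D3(BJ)/def2-SVP in the gas phase and a barrier is counted from the reactant at its lowest located minimum. The opening has a 30.7 kcal/mol barrier at ωB97M-V/def2-TZVP//B3LYP-D3(BJ)/def2-SVP in the gas phase, in electronic energy, above the reactant at its lowest located minimum. The blind forecast of 27.0 kcal/mol for the barrier in electronic energy above the reactant at its lowest located minimum at ωB97M-V/def2-TZVP//B3LYP-D3(BJ)/def2-SVP in the gas phase proved 3.7 kcal/mol too low.

That figure is a bare electronic energy, and the other kinds of energy can be taken in turn. With zero-point energy included, the opening has a 29.5 kcal/mol barrier at ωB97M-V/def2-TZVP//B3LYP-D3(BJ)/def2-SVP in the gas phase, in electronic energy with zero-point energy, above the reactant at its lowest located minimum. Enthalpy gives a 29.5 kcal/mol barrier at ωB97M-V/def2-TZVP//B3LYP-D3(BJ)/def2-SVP in the gas phase, in enthalpy, above the reactant at its lowest located minimum. The next kind brings a 29.5 kcal/mol barrier at ωB97M-V/def2-TZVP//B3LYP-D3(BJ)/def2-SVP in the gas phase, in free energy (harmonic, 1 atm), above the reactant at its lowest located minimum.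

The standard state of a free energy fixes the reference to which it is counted, a pressure for a gas and a concentration for a dissolved species. The molar reference gives a 29.5 kcal/mol barrier at ωB97M-V/def2-TZVP//B3LYP-D3(BJ)/def2-SVP in the gas phase, in free energy (harmonic, 1 M), above the reactant at its lowest located minimum. A separate treatment of the low modes brings a 29.4 kcal/mol barrier at ωB97M-V/def2-TZVP//B3LYP-D3(BJ)/def2-SVP in the gas phase, in free energy (low modes after Grimme, 1 M), above the reactant at its lowest located minimum.

The saddle point can also be held fixed while the electronic method changes. Over one set of geometries, the barrier in electronic energy above the reactant at its lowest located minimum in the gas phase, always with the saddle point and the minima on both sides as optimised at B3LYP-D3(BJ)/def2-SVP, comes to 22.5 kcal/mol at B3LYP-D3(BJ)/def2-SVP, 26.9 kcal/mol at PBE0-D3(BJ)/def2-SVP, 28.9 kcal/mol at ωB97X-D/def2-SVP, 29.9 kcal/mol at ωB97X-D/def2-TZVP and 30.7 kcal/mol at ωB97M-V/def2-TZVP.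

The step leads to the open thiocarbonyl compound `C=C/C(=C\C=S)c1cccc(OC)c1`. The opening has a reaction energy of 19.4 kcal/mol at ωB97M-V/def2-TZVP//B3LYP-D3(BJ)/def2-SVP in the gas phase, in electronic energy, between the reactant and the product, each at its lowest located minimum. The blind forecast of 12.0 kcal/mol for the reaction energy in electronic energy between the reactant and the product, each at its lowest located minimum at ωB97M-V/def2-TZVP//B3LYP-D3(BJ)/def2-SVP in the gas phase proved 7.4 kcal/mol too low. The path has a reaction energy of 26.6 kcal/mol at ωB97M-V/def2-TZVP//B3LYP-D3(BJ)/def2-SVP in the gas phase, in electronic energy, between the minima at the two ends of the path.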